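How high is the barrier when these two molecules meet, and what margin do I keep on a further reaction of its class?

Good question, and the way in is to read the drawn structures, starting with what sits on and beside the reacting atoms: `CO[C:6]1=[CH:4]C[CH:8]=[CH:7]1.N#C[C:5]#[C:3]C#N>>CO[C:6]1=[CH:7][C@@H:8]2C[C@H:4]1[C:5](C#N)=[C:3]2C#N`. As drawn, from left to right, this step is a Diels-Alder reaction with an alkyne as the dienophile.

Take the diene. It is a five-membered ring of carbon atoms holding two double bonds, C4-C6 and C7-C8, joined through the single bond C6-C7. The fifth ring atom is an unlabelled methylene carbon, and it links C4 to C8. A methoxy group sits on C6, an inner carbon of the diene, with its oxygen bonded directly to that carbon. C4 and C8 are the two ends of the diene, and each bears one hydrogen, as does C7. C4 stands next to the methoxy-bearing C6.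

The alkyne is a short chain with no hydrogen on it: C5 and C3 share the triple bond, and each carries one cyano group.

Now the bonds. Two bonds form, both between the two molecules: C4-C5 joins one end of the diene to one alkyne carbon, and C8-C3 joins the other end to the other alkyne carbon. Inside the diene, C4-C6 drops to a single bond, C7-C8 drops to a single bond, and C6-C7 rises to a double bond. C5-C3, a triple bond in the alkyne, is a double bond in the product. The reacting atoms are C4, C5, C3, C8, C7 and C6, and at the saddle point they form a ring of six atoms.

The product is new in its bicyclic frame: C4 and C8 are the bridgeheads, each bearing one hydrogen, with the methylene carbon as the one-atom bridge between them. The two bridges of two atoms are C6-C7, with the methoxy group on C6, and C5-C3, with a cyano group on each carbon.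

B3LYP-D3(BJ)/def2-SVP for energies, geometries and harmonic frequencies alike, ideal gases at 298.15 K and 1 atm each; in this class two molecules meet at the saddle point, and barriers count from the separated molecules. From electronic to Gibbs free energy a barrier adds three changes: zero-point energy, thermal enthalpy, and entropy times minus the temperature. This reaction's barrier: 4.2 kcal/mol in electronic energy, 16.2 kcal/mol in free energy; the correction is +12.0 kcal/mol. Two molecules become one unit at the saddle point, so free motion turns into vibration: the entropy term alone comes to +11.4 kcal/mol. 78 reactions counted for the class: a median correction of +12.2 kcal/mol, four in five between +11.3 kcal/mol and +12.6 kcal/mol; here it lies inside that range. What to try on a further reaction of the class: add 12.2 kcal/mol, allow a margin of 0.9 kcal/mol; at least four cases in five stayed inside that. 4.2 kcal/mol plus 12.2 kcal/mol makes 16.4 kcal/mol; computed: 16.2 kcal/mol; the gap, 0.2 kcal/mol, lies inside the margin.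

How often such an estimate holds was counted on some computed cases of the class; for further cases it may hold less often.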